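A: Start with the bonds. In `N[c:5]1[cH:3][n:2][n:6][nH:4]1` the ring bond N6-N4 breaks, and nothing new forms. That opens the five-membered ring to the chain `N[C:5](=[CH:3][N+:2]#[N:6])[NH-:4]`.

B: What do the drawn structures say about the remaining atoms?

A: In the product N2 carries a formal positive charge and is drawn with a triple bond to N6, which becomes the chain's terminal atom. N4 keeps its hydrogen and carries the formal negative charge. The amino group stays on C5 throughout, and C3 keeps its hydrogen.

B: So a neutral ring turns into an open chain with separated formal charges, one bond broken and none made. Two questions, then. How high is the saddle point above the ring? And where does the open chain lie against the ring?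

A: Before any energy, the convention: barriers are counted from the minimum at the reactant end of the path; unless something else is named they are given in electronic energy, in the gas phase, at B3LYP-D3(BJ)/def2-SVP. The saddle point and the minima on both sides of it were optimised there, and every other level is a single point on those structures.

B: Then the geometry's own level to begin with.

A: For the ring opening the calculation finds a barrier in electronic energy above the minimum at the reactant end of the path at B3LYP-D3(BJ)/def2-SVP in the gas phase that comes to 22.3 kcal/mol. For the open chain against the ring it finds a reaction energy of 12.1 kcal/mol in electronic energy between the minima at the two ends of the path at B3LYP-D3(BJ)/def2-SVP in the gas phase.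

B: How much does the dispersion term matter in a molecule of this size?

A: Leaving that term out yields a barrier in electronic energy above the minimum at the reactant end of the path at B3LYP/def2-SVP//B3LYP-D3(BJ)/def2-SVP in the gas phase that comes to 22.6 kcal/mol. As for the term itself, at B3LYP-D3(BJ)/def2-SVP, in electronic energy, the D3(BJ) dispersion term moves the barrier, counted from the minimum at the reactant end of the path, by 0.3 kcal/mol, which counts as about the same. The open chain then comes out with a reaction energy of 11.8 kcal/mol in electronic energy between the minima at the two ends of the path at B3LYP/def2-SVP//B3LYP-D3(BJ)/def2-SVP in the gas phase.

B: Now the two levels with the other basis set. What does the next one give for the barrier?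

A: Its single points lead to a barrier in electronic energy above the minimum at the reactant end of the path at M06-2X/def2-TZVP//B3LYP-D3(BJ)/def2-SVP in the gas phase that comes to 27.8 kcal/mol. Against the geometry's own level, going from B3LYP-D3(BJ)/def2-SVP to M06-2X/def2-TZVP//B3LYP-D3(BJ)/def2-SVP, in electronic energy in the gas phase, raises the barrier, counted from the minimum at the reactant end of the path, by 5.5 kcal/mol.

B: And the reaction energy there?

A: The two ends of the path are separated by a reaction energy of 12.4 kcal/mol in electronic energy between the minima at the two ends of the path at M06-2X/def2-TZVP//B3LYP-D3(BJ)/def2-SVP in the gas phase.

B: That leaves one level. Barrier again, then the open chain.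

A: Here the computed value is a barrier in electronic energy above the minimum at the reactant end of the path at ωB97M-V/def2-TZVP//B3LYP-D3(BJ)/def2-SVP in the gas phase that comes to 26.7 kcal/mol. For the product the same single points give a reaction energy of 14.3 kcal/mol in electronic energy between the minima at the two ends of the path at ωB97M-V/def2-TZVP//B3LYP-D3(BJ)/def2-SVP in the gas phase.

B: And the shift of that barrier against the level of the geometry?

A: In this last case, going from B3LYP-D3(BJ)/def2-SVP to ωB97M-V/def2-TZVP//B3LYP-D3(BJ)/def2-SVP, in electronic energy in the gas phase, raises the barrier, counted from the minimum at the reactant end of the path, by 4.4 kcal/mol.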